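Which groups sit on or next to the reacting atoms in `CC(=O)[N-:7][N+:9](C)=[CH2:1].C1CC1[CH:3]=[CH2:5]>>CC(=O)[N:7]1[N:9](C)[CH2:1][CH2:5][C@@H:3]1C1CC1`? N7 carries an acetyl group and is bonded to N9, which carries a methyl group. C1 is a methylene end, doubly bonded to N9. In the other molecule, C3 carries a cyclopropyl group and a hydrogen, and C5 is a methylene end, doubly bonded to C3.

As drawn, from left to right, this step is a 1,3-dipolar cycloaddition of an azomethine imine to an alkene.

What are the two molecules on the left? The dipole `[CH2:1]=[N+:9](C)[N-:7]C(C)=O` is an open chain of C1, N9 and N7, with a formal positive charge on N9 and a formal negative charge on N7. The alkene `[CH2:5]=[CH:3]C1CC1` offers C3 and C5 as its two reacting carbons.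

What stands on the right? The one product, `CC(=O)[N:7]1[C@@H:3](C2CC2)[CH2:5][CH2:1][N:9]1C`, is a neutral five-membered ring of N7, N9, C1, C5 and C3.

Which bonds are new, and which are gone? C1-C5 forms, joining the two methylene ends, and N7-C3 forms, joining the acylated nitrogen to the carbon with the cyclopropyl group. C1-N9 drops to a single bond, and C5-C3 drops to a single bond.

What does C3 carry on the product side? It is bonded to N7, C5, the cyclopropyl group and a hydrogen, and it is drawn with a defined configuration.

By reaction energy is meant the difference between the separate, relaxed molecules of the two sides; the comparison is of electronic energies in the gas phase; one set of geometries, optimised at B3LYP-D3(BJ)/def2-SVP, serves both levels.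

For this step the calculation gives a reaction energy of -48.9 kcal/mol at B3LYP-D3(BJ)/def2-SVP and of -40.1 kcal/mol at B3LYP-D3(BJ)/def2-TZVP; the shift is +8.8 kcal/mol.

For this class (238 counted steps), shifts run from +8.0 kcal/mol to +10.1 kcal/mol in eight cases of ten, with a median of +8.8 kcal/mol; among those counted, this step lies inside that span.

With a further step of this class in hand, the estimate of the reaction energy at B3LYP-D3(BJ)/def2-TZVP is the value at B3LYP-D3(BJ)/def2-SVP plus 8.8 kcal/mol, with a margin of 1.3 kcal/mol, that span's farthest reach from its median; it is the shift's spread that the margin measures: how near either level comes to the true value is another matter.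

Worked on this step, -48.9 kcal/mol plus 8.8 kcal/mol makes -40.1 kcal/mol: the value at B3LYP-D3(BJ)/def2-TZVP, to the tenth.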